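Look at the drawn reactant `C[O:9][CH:8](O)[CH:1](C)[OH:7]` before anything else. C8 bears a methoxy group through O9, a hydroxyl group of its own and one hydrogen. Its neighbour C1 bears a methyl group, one hydrogen and the hydroxyl oxygen O7. Now set the product `C[O:9][CH:1](C)[CH:8](O)[OH:7]` beside it. What has changed? The two oxygen substituents have swapped carbons. C8-O7 forms and C1-O9 forms, while C8-O9 breaks and C1-O7 breaks. The carbon-carbon link between C1 and C8 is drawn the same on both sides, so the reacting atoms C1, C8, O7 and O9 make up a ring of four atoms at the saddle point. You lose no atom and you gain none: one molecule on each side.

What would you say about that ring with no numbers at hand? A forecaster who saw only the structures tried. The forecaster reasoned that positive charge growing on C8 as O9 leaves would be steadied by the lone pair of the hydroxyl group that stays on C8. It thought that C1 would offer poorer support for such charge as O7 leaves, since it carries only a methyl group. From this the forecaster concluded that O9 should be well engaged with C1 while O7 would still cling to C1. The forecaster therefore expected the breaking bond at C1 to be the tighter of the two partial bonds there, since it would have moved away from its normal length by the smaller amount. On the energy, the forecaster argued that two single bonds to oxygen stretched at once in a four-membered ring should be very costly, and that the two sides should lie close in energy.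

Now to the saddle point itself. How long are the four partial bonds? The calculation gives 2.02 Å for C8-O7 and 1.98 Å for C1-O9 and 2.02 Å for C8-O9 and 1.96 Å for C1-O7 at the transition state. On the forming bond at C1: the forecast of 2.02 Å for C1-O9 came out 0.04 Å too long, which counts as a hit. On the breaking bond at C1: the forecast of 1.92 Å for C1-O7 came out 0.04 Å too short, which counts as a hit.

Lengths alone do not tell you how far a bond has changed, and for that you need bond orders. A word on the terms: by bond order is meant the Wiberg bond order in the IAO basis, by charge the IAO charge, at B3LYP-D3(BJ)/def2-SVP on the data set's geometries. Take the two breaking bonds: C8-O9 has made 72% of its change in bond order at the transition state, and C1-O7 has made 62% of its change in bond order. For the two forming bonds, C8-O7 has made 30% of its change in bond order, and C1-O9 has made 36% of its change in bond order. At C8 you can set the two bonds side by side: at the transition state, C8-O7 is less advanced than C8-O9. On the two bonds at C1: the blind forecast that C1-O9 would be further along than C1-O7 at the transition state does not hold: at the transition state, C1-O7 is further along than C1-O9. Where does that place the saddle point between the two sides? The calculation finds that the four forming and breaking bonds have made 50% of their change in bond order on average at the transition state, and the saddle point is central.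

Where does the charge sit in this ring? The two carbons appear as C8 with a charge of 0.29 e at the transition state and C1 with a charge of 0.12 e. The two oxygens appear as O9 with a charge of -0.55 e and O7 with a charge of -0.69 e.

Only now do we ask about energies, and you need the convention before the numbers: the level is B3LYP-D3/TZVP in the gas phase and the energies are given in electronic energy, unless something else is named; a barrier is counted from the reactant as the data set optimised it on its own. The saddle point and the energies, at B3LYP-D3/TZVP, come from the RGD1 data set, which assigned the saddle point to this reaction with a trained classifier and reports no path followed from it at a DFT level; ours, on the data set's geometries, are the bond orders and charges, at B3LYP-D3(BJ)/def2-SVP. How high is the climb? The calculation gives a barrier of 79.0 kcal/mol in electronic energy at B3LYP-D3/TZVP in the gas phase (above the reactant as the data set optimised it on its own). On that height: the blind forecast of 58.0 kcal/mol for the barrier in electronic energy at B3LYP-D3/TZVP in the gas phase (above the reactant as the data set optimised it on its own) came out 21.0 kcal/mol too low. How do the two sides compare? The calculation gives a reaction energy in electronic energy at B3LYP-D3/TZVP in the gas phase (between the molecules of the two sides, each as the data set optimised it on its own) that comes to -1.9 kcal/mol. For the way back, the calculation gives an 80.9 kcal/mol reverse barrier in electronic energy at B3LYP-D3/TZVP in the gas phase (above the product as the data set optimised it on its own).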